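`CO/[CH:8]=[CH:4]/[CH:7]=[CH2:9].C[C:1](c1ccccc1)=[S:2]`

Bonds to make: C8-C1 and C9-S2 form, as drawn in `CO/[CH:8]=[CH:4]/[CH:7]=[CH2:9].C[C:1](c1ccccc1)=[S:2]>>CO[C@H:8]1[CH:4]=[CH:7][CH2:9][S:2][C@:1]1(C)c1ccccc1`. Among the drawn changes of order, C1-S2 drops to a single bond, C8-C4 drops to a single bond, C7-C9 drops to a single bond, and C4-C7 rises to a double bond.

As drawn, from left to right, this step is a hetero-Diels-Alder reaction of a diene with a thiocarbonyl compound.

Partner A is `[CH2:9]=[CH:7]/[CH:4]=[CH:8]/OC`, which bears C4, C7, C8 and C9, and partner B is `C[C:1](=[S:2])c1ccccc1`, which bears C1 and S2.

Now the groups. The methoxy group sits on C8, and C9 is a bare methylene end. C1 carries a methyl group and the phenyl ring. So the new carbon-carbon bond joins the methoxy-bearing carbon to the carbon with methyl and phenyl, and the new sulfur bond goes to the methylene end. The product ring has six members, with sulfur in it.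

Questions to keep open. Do the two new bonds grow in step, or does one trail? Is the path one stage or two? Which partner gives electrons? What does it cost to bend each partner into shape? How high is the barrier, and where does the step end?

The transition state here is exo, with phenyl as the reference group, and its reacting atoms form a ring of six. The optimised saddle point has 2.52 Å for C8-C1 and 2.18 Å for C9-S2 at the transition state. For comparison, take a C8-C1 distance of 1.57 Å at the product end of the path and a C9-S2 distance of 1.85 Å.

How far has each new bond come? Bond orders are Wiberg bond orders in the IAO basis and charges are IAO charges, at B3LYP-D3(BJ)/def2-SVP. In the calculation, C8-C1 stands at 25% of its change in bond order at the transition state, and C9-S2 stands at 55% of its change in bond order. Along the path C8-C1 lags behind C9-S2. Where does the saddle point lie overall? The two forming bonds have made 40% of their change in bond order on average at the transition state, and the saddle point is central. As for the number of stages, along the path the bonds change in one stage. What about the drawn double bond on partner B and the central bond of partner A? The saddle point has a bond order of 1.36 for C1-S2 at the transition state and a bond order of 1.41 for C4-C7.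

On who gives electrons, look at the frontier orbitals: the gap from the HOMO of partner B to the LUMO of partner A at B3LYP-D3(BJ)/def2-SVP, 5.3 eV, is larger than the gap from the HOMO of partner A to the LUMO of partner B at B3LYP-D3(BJ)/def2-SVP, 3.2 eV.

Next, the cost of bending each partner. Here the level is ωB97M-V/def2-TZVP//B3LYP-D3(BJ)/def2-SVP in the gas phase, energies are told in electronic energy and a barrier is measured from the separated molecules, save where something else is named. For the distortion, the electronic distortion energy of partner B at B3LYP-D3(BJ)/def2-SVP in the gas phase, 4.8 kcal/mol, is smaller than that of partner A, 20.8 kcal/mol. Once bent, the two partners pay some of that back, and the calculation has the 20.8 kcal/mol of electronic energy to distort partner A, the 4.8 kcal/mol of electronic energy to distort partner B and the electronic interaction energy of -20.9 kcal/mol between them add up to the barrier of 4.7 kcal/mol in electronic energy above the separated molecules at B3LYP-D3(BJ)/def2-SVP in the gas phase.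

And the height of the climb? The step comes out with a barrier of 11.1 kcal/mol at ωB97M-V/def2-TZVP//B3LYP-D3(BJ)/def2-SVP in the gas phase, in electronic energy, above the separated molecules. Where it ends: the computed figure is a -32.5 kcal/mol reaction energy at ωB97M-V/def2-TZVP//B3LYP-D3(BJ)/def2-SVP in the gas phase, in electronic energy, between the separate, relaxed molecules of the two sides.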